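Let us start with what is drawn on the board. The reactant is `C[C:5](=[CH2:9])[O:4][CH2:1]/[CH:3]=[CH:8]/C1OCCO1`. O4 is an ether oxygen between two carbon chains. On one side it is bonded to C5, which carries a methyl group and a double bond to the methylene end C9. On the other side it is bonded to the methylene C1, which is joined to C3, and C3 is doubly bonded to C8. C8 carries a dioxolane ring, a ring of five atoms with two oxygens. The product is `C[C:5]([CH2:9][C@@H:8](C1OCCO1)[CH:3]=[CH2:1])=[O:4]`, and there the dioxolane still sits on C8, which is now a stereocentre.

Reading the two drawings against each other, we see what must happen. C9-C8 forms. O4-C1 breaks. C5-O4 rises to a double bond, and C9-C5 drops to a single bond, so the enol ether end becomes a methyl ketone. C1-C3 rises to a double bond, and C3-C8 drops to a single bond, so the alkene moves along the chain. The reacting atoms form a ring of six atoms at the transition state, and its shape is a boat.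

What would one say from the structures alone? The forecaster reasoned that this is a pericyclic shift over a single saddle with no intermediate, so the path should run in one stage. The forecaster argued that a boat should cost extra energy relative to a chair, and it expected the barrier to be raised accordingly. The forecaster thought that the methyl group on C5 would trim the barrier slightly. On timing, the forecaster reasoned that the bond to oxygen is weak and polarized, so O4-C1 should change before C9-C8. The forecaster judged that the gain of a carbonyl should pull the transition state toward the reactant side, while the boat would push it back, and its guess was central.

Now we walk along the path, and we need conventions: the level is B3LYP-D3(BJ)/def2-SVP in the gas phase and the energies are given in electronic energy, unless something else is named; a barrier is counted from the minimum at the reactant end of the path. Also, bond orders are Wiberg bond orders in the IAO basis and charges are IAO charges.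

We look at the two ends of the six-atom chain near the start of the stretch: 3% into the stretch of the path in which the bonds change, the electronic energy at B3LYP-D3(BJ)/def2-SVP in the gas phase stands at 15.6 kcal/mol above the minimum at the reactant end of the path; C9-C8 is 2.71 Å long (bond order 0.04), O4-C1 is 1.48 Å long (0.87).

Where is the top? In the calculation, the transition state lies at 40% of the stretch of the path in which the bonds change. The climb comes out as a 28.1 kcal/mol barrier in electronic energy above the minimum at the reactant end of the path at B3LYP-D3(BJ)/def2-SVP in the gas phase. Beside it, on the same geometries, stands a 34.4 kcal/mol barrier in electronic energy above the minimum at the reactant end of the path at ωB97M-V/def2-TZVP//B3LYP-D3(BJ)/def2-SVP in the gas phase. On the height, the blind forecast of 33.0 kcal/mol for the barrier in electronic energy above the minimum at the reactant end of the path at B3LYP-D3(BJ)/def2-SVP in the gas phase was 4.9 kcal/mol too high.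

How do the two sigma bonds stand at the saddle point? The computed bond orders say that at the transition state, C9-C8 is less advanced than O4-C1. Regarding the sequence over the whole path, the blind forecast that O4-C1 would change before C9-C8 along the path has the numbers leaning in its favour: the bond orders at the transition state put O4-C1 ahead, though the lead is not wide enough on every measure for a firm call. The forecast that the transition state would be central holds: judged by how far the bond changes have come, the transition state is central.

Now we turn to the product end of the stretch and look at the same atoms there: 97% into the stretch of the path in which the bonds change, the electronic energy at B3LYP-D3(BJ)/def2-SVP in the gas phase stands at 1.7 kcal/mol below the minimum at the reactant end of the path; C9-C8 is 1.71 Å long (bond order 0.89), O4-C1 is 2.41 Å long (0.04).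

That leaves the form of the path as a whole: the blind forecast that the path would run in one stage holds: the path runs in one stage.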